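`COC(=O)[N-:3][N+:8](C)=[CH2:5].C1CC1[C:9]#[CH:1]`

On the dipole, N3 carries the methyl carbamate group and a formal negative charge. N8 carries a methyl group and a formal positive charge, and it is doubly bonded to C5, a bare methylene end. On the alkyne, C9 bears the cyclopropyl group and C1 bears a single hydrogen. The step as drawn is `COC(=O)[N-:3][N+:8](C)=[CH2:5].C1CC1[C:9]#[CH:1]>>COC(=O)[N:3]1[N:8](C)[CH2:5][CH:1]=[C:9]1C1CC1`. The step drawn here, read from left to right, is a 1,3-dipolar cycloaddition of an azomethine imine to an alkyne. Two bonds form, C5-C1 and N3-C9, and C5-N8 drops to a single bond. The carbons of the triple bond, C1 and C9, end up joined by a double bond. The product is a five-membered ring that still bears its cyclopropyl group.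

The forecaster reasoned that the carbamate on N3 would spread the negative charge and dull the dipole somewhat. It judged the terminal alkyne to be a moderate dipolarophile with no activation. The forecaster expected an alkyne to react a bit more slowly than an alkene. The forecaster concluded that these features would fix the electronic barrier. For the overall energy change, the forecaster reasoned that two new sigma bonds would replace the alkyne pi bond and the pi system of the dipole. It thought that consuming a strong triple bond would cost something, but the dipole's loss of charge separation should compensate.

For the energies that follow, here the level is ωB97M-V/def2-TZVP//B3LYP-D3(BJ)/def2-SVP in the gas phase, energies are told in electronic energy and a barrier is measured from the separated molecules, save where something else is named. The calculation gives a 6.3 kcal/mol barrier at ωB97M-V/def2-TZVP//B3LYP-D3(BJ)/def2-SVP in the gas phase, in electronic energy, above the separated molecules. The blind forecast of 18.0 kcal/mol for the barrier in electronic energy above the separated molecules at ωB97M-V/def2-TZVP//B3LYP-D3(BJ)/def2-SVP in the gas phase lies 11.7 kcal/mol over the calculated value.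

The same saddle point can be quoted in other kinds of energy. With zero-point energy included, the figure is a 7.2 kcal/mol barrier at ωB97M-V/def2-TZVP//B3LYP-D3(BJ)/def2-SVP in the gas phase, in electronic energy with zero-point energy, above the separated molecules. Enthalpy comes next, with a 6.9 kcal/mol barrier at ωB97M-V/def2-TZVP//B3LYP-D3(BJ)/def2-SVP in the gas phase, in enthalpy, above the separated molecules. Free energy then brings a 19.7 kcal/mol barrier at ωB97M-V/def2-TZVP//B3LYP-D3(BJ)/def2-SVP in the gas phase, in free energy (harmonic, 1 atm), above the separated molecules. Treating the low modes separately yields a 20.4 kcal/mol barrier at ωB97M-V/def2-TZVP//B3LYP-D3(BJ)/def2-SVP in the gas phase, in free energy (low modes after Grimme, 1 atm), above the separated molecules.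

The standard state of a free energy for dissolved molecules is a fixed molar concentration of each species, in place of the fixed pressure used for a gas. The harmonic treatment on that footing yields a 17.9 kcal/mol barrier at ωB97M-V/def2-TZVP//B3LYP-D3(BJ)/def2-SVP in the gas phase, in free energy (harmonic, 1 M), above the separated molecules. The low-mode treatment on the same footing yields an 18.5 kcal/mol barrier at ωB97M-V/def2-TZVP//B3LYP-D3(BJ)/def2-SVP in the gas phase, in free energy (low modes after Grimme, 1 M), above the separated molecules.

The step leads to the ring. The path ends with a reaction energy of -58.1 kcal/mol at ωB97M-V/def2-TZVP//B3LYP-D3(BJ)/def2-SVP in the gas phase, in electronic energy, between the minima at the two ends of the path. The geometry level gives a reaction energy of -57.7 kcal/mol at B3LYP-D3(BJ)/def2-SVP in the gas phase, in electronic energy, between the minima at the two ends of the path. The separated molecules show a reaction energy of -66.4 kcal/mol at ωB97M-V/def2-TZVP//B3LYP-D3(BJ)/def2-SVP in the gas phase, in electronic energy, between the separate, relaxed molecules of the two sides. The blind forecast of -45.0 kcal/mol for the reaction energy in electronic energy between the separate, relaxed molecules of the two sides at ωB97M-V/def2-TZVP//B3LYP-D3(BJ)/def2-SVP in the gas phase lies 21.4 kcal/mol over the calculated value.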